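`C[C:4](=[CH2:6])/[CH:2]=[C:8](/Cl)[CH3:9]`

C8 carries a chlorine atom and a methyl group whose carbon is C9, and H9 is one of the hydrogens of that methyl group. C4 carries a second methyl group and the methylene end C6. Between them stands C2, which bears one hydrogen, is double-bonded to C8 and is singly bonded to C4. The reaction as drawn is `C[C:4](=[CH2:6])/[CH:2]=[C:8](/Cl)[CH3:9]>>C/[C:4]([CH3:6])=[CH:2]/[C:8](Cl)=[CH2:9]`. As drawn, from left to right, this step is a [1,5]-sigmatropic hydrogen shift. H9-C9 breaks and H9-C6 forms in the same step, and the chlorine atom stays on C8. As drawn, C9-C8 and C2-C4 each rise to a double bond, while C8-C2 and C4-C6 each drop to a single bond. C6 is now a methyl carbon, and C9 is a methylene end.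

The saddle point and the minima on both sides were optimised at B3LYP-D3(BJ)/def2-SVP, and every other level here is a single point on those structures. What does each other level do to the barrier? How high is the barrier at each level, and what separates reactant and product in energy? Energies are given in electronic energy at B3LYP-D3(BJ)/def2-SVP in the gas phase and a barrier is counted from the reactant at its lowest located minimum, unless something else is named.

The comparison opens with one method on two basis sets. In electronic energy in the gas phase, the change from B3LYP-D3(BJ)/def2-SVP to M06-2X/6-311+G(d,p)//B3LYP-D3(BJ)/def2-SVP raises the barrier, counted from the reactant at its lowest located minimum, by 3.2 kcal/mol. With the second basis set on that method, in electronic energy in the gas phase, the change from B3LYP-D3(BJ)/def2-SVP to M06-2X/def2-TZVP//B3LYP-D3(BJ)/def2-SVP raises the barrier, counted from the reactant at its lowest located minimum, by 3.7 kcal/mol. Another functional on that basis set comes next. In electronic energy in the gas phase, the change from B3LYP-D3(BJ)/def2-SVP to PBE0-D3(BJ)/def2-TZVP//B3LYP-D3(BJ)/def2-SVP moves the barrier, counted from the reactant at its lowest located minimum, by 0.9 kcal/mol: the two values count as about the same. A further functional on that basis set stands behind it. In electronic energy in the gas phase, the change from B3LYP-D3(BJ)/def2-SVP to ωB97M-V/def2-TZVP//B3LYP-D3(BJ)/def2-SVP raises the barrier, counted from the reactant at its lowest located minimum, by 3.5 kcal/mol. The remaining level uses the basis set of the optimisation with another functional. In electronic energy in the gas phase, the change from B3LYP-D3(BJ)/def2-SVP to ωB97X-D/def2-SVP//B3LYP-D3(BJ)/def2-SVP raises the barrier, counted from the reactant at its lowest located minimum, by 1.6 kcal/mol.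

How high is the barrier itself, level by level, in the same order? Keeping the structures of the saddle point and of the minima on both sides as B3LYP-D3(BJ)/def2-SVP gave them, the barrier in electronic energy above the reactant at its lowest located minimum in the gas phase is 34.0 kcal/mol at B3LYP-D3(BJ)/def2-SVP, 37.2 kcal/mol at M06-2X/6-311+G(d,p), 37.7 kcal/mol at M06-2X/def2-TZVP, 33.1 kcal/mol at PBE0-D3(BJ)/def2-TZVP, 37.5 kcal/mol at ωB97M-V/def2-TZVP and 35.6 kcal/mol at ωB97X-D/def2-SVP.

What remains is the energy of the product against that of the reactant, taken in the same order of levels. The optimisation level itself yields a reaction energy that comes to 0.3 kcal/mol between the reactant and the product, each at its lowest located minimum, in electronic energy at B3LYP-D3(BJ)/def2-SVP in the gas phase. Next comes a reaction energy that comes to -0.5 kcal/mol between the reactant and the product, each at its lowest located minimum, in electronic energy at M06-2X/6-311+G(d,p)//B3LYP-D3(BJ)/def2-SVP in the gas phase. Then stands a reaction energy that comes to -0.3 kcal/mol between the reactant and the product, each at its lowest located minimum, in electronic energy at M06-2X/def2-TZVP//B3LYP-D3(BJ)/def2-SVP in the gas phase. Another single point brings a reaction energy that comes to 0.1 kcal/mol between the reactant and the product, each at its lowest located minimum, in electronic energy at PBE0-D3(BJ)/def2-TZVP//B3LYP-D3(BJ)/def2-SVP in the gas phase. Behind it stands a reaction energy that comes to -0.6 kcal/mol between the reactant and the product, each at its lowest located minimum, in electronic energy at ωB97M-V/def2-TZVP//B3LYP-D3(BJ)/def2-SVP in the gas phase. The series closes with a reaction energy that comes to -0.5 kcal/mol between the reactant and the product, each at its lowest located minimum, in electronic energy at ωB97X-D/def2-SVP//B3LYP-D3(BJ)/def2-SVP in the gas phase.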